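What happens to the atoms in this ylide when its chain closes, and how large is the barrier to that?

Read the groups off the drawing, `C/[N:9]=[CH:7]/[CH-:2][N+:3]#[C:1]c1cccc(C(F)(F)F)c1>>C[n:9]1[cH:7][cH:2][n:3][c:1]1-c1cccc(C(F)(F)F)c1`: a methyl group sits on N9 and a phenyl ring on C1, and that ring carries a trifluoromethyl group meta to C1.

The step drawn here, read from left to right, is a ring closure of a C-imidoyl nitrile ylide to an imidazole.

The reactant is one open chain, and the atoms at its two ends, C1 and N9, are the ones that become bonded. Along the chain, N9 is double-bonded to C7, and C7 carries one hydrogen and a single bond to C2. C2 carries one hydrogen and a formal negative charge. N3 has a formal positive charge and a triple bond to C1. The product is an imidazole, a ring of five atoms with no formal charges, in which C1 lies between N3 and N9. The one new bond in the drawing is C1-N9. C1 has two neighbours in the reactant and three in the product: N3, N9 and the phenyl carbon. N9 likewise has two neighbours in the reactant and three in the product: the methyl carbon, C7 and C1. In one Kekulé drawing of the product, C7-N9 drops to a single bond and C2-C7 rises to a double bond. C1-N3 is drawn double in that same Kekulé form.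

Every barrier is taken from the reactant at its lowest located minimum; the barriers told here are electronic energies, all at B3LYP-D3(BJ)/def2-SVP; a solvent model enters by single points alone, on the geometries optimised in the gas phase.

This step's barrier is 1.9 kcal/mol in the gas phase and 2.3 kcal/mol in a conductor-like polarizable continuum model of toluene; that makes a shift of +0.4 kcal/mol.

Taking the 77 counted steps of the class together, a median shift of +0.5 kcal/mol is found, and a span of +0.2 kcal/mol to +0.7 kcal/mol for eight of ten; this step belongs to those counted and lies within that span.

Where a further step of this class comes in, the estimate of the barrier in the conductor-like model of toluene is the value in the gas phase plus 0.5 kcal/mol; that estimate has a margin of 0.3 kcal/mol, the span's greatest distance from the median; the margin takes up the spread of the shift: how near a continuum model comes to a real solvent is another matter; the margin of this class is larger than half of its median shift (0.3 kcal/mol against 0.5 kcal/mol): in eight of ten counted steps the barrier shifts the same way, by +0.2 kcal/mol at one end and +0.7 kcal/mol at the other, so the class gives the direction and not the size.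

Carried out on this step, the rule gives 1.9 kcal/mol plus 0.5 kcal/mol, that is 2.4 kcal/mol, and the calculation in the conductor-like model of toluene has 2.3 kcal/mol, a distance of 0.1 kcal/mol, inside the margin; the barrier in the gas phase, left as it is, lies 0.4 kcal/mol from the value computed in the conductor-like model of toluene.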